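Which bonds have to be made and broken in `[CH2:9]=[S+:2][O-:3].Fc1cc(F)cc([C:5]#[CH:1])c1>>Fc1cc(F)cc([C:5]2=[CH:1][O:3][S:2][CH2:9]2)c1`? C9-C5 and O3-C1 are the two new bonds; neither exists in the reactants as drawn. No bond breaks outright. C9-S2 drops to a single bond, C5-C1 drops from a triple to a double bond, and S2-O3 is drawn single on both sides of the arrow.

What does each partner bring? One is a chain of three atoms: C9, a methylene end, doubly bonded to S2, and S2 singly bonded to O3. S2 is drawn with a positive formal charge and O3 with a negative one. The other partner is an alkyne on a benzene ring that carries two fluorine atoms, each meta to the alkyne. C5 is the alkyne carbon attached to that ring, and C1 is the terminal alkyne carbon with its hydrogen. No bond of the fluorinated ring is among those that change.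

Which end meets which? The chain offers C9 and O3, and the alkyne offers C5 and C1. As drawn, C9 joins C5, the carbon with the aryl group, and O3 joins C1, the carbon with the hydrogen.

What do the atoms look like in the product? The product holds a ring of five atoms, running C5, C1, O3, S2, C9 and closing at C9-C5. C5 has a double bond to C1, a single bond to the aryl group and a single bond to C9. C1 has that double bond, its hydrogen and a single bond to O3. S2 and O3 are both drawn neutral. C9-C5 and O3-C1 form in the same step, and at the transition state the reacting atoms form a ring of five atoms.

How high is the pass at that transition state?

Each number in a solvent rests on single points at the gas-phase geometries, in electronic energy at B3LYP-D3(BJ)/def2-SVP, and is set against the gas phase; the barrier is counted from the complex of the two partners; up to 0.5 kcal/mol counts as about the same.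

For this step the calculation finds a barrier of 20.2 kcal/mol in the gas phase.

With the conductor-like model, acetonitrile raises the barrier by 0.8 kcal/mol; toluene raises it by 0.4 kcal/mol: the second counts as about the same as in the gas phase.

With SMD, acetonitrile lowers the barrier by 0.4 kcal/mol; toluene lowers it by 0.6 kcal/mol: the first counts as about the same as in the gas phase.

Between the conductor-like model and SMD the barrier differs most for acetonitrile: by 1.2 kcal/mol, SMD's being the lower.

By charge is meant the IAO charge.

The labelled atoms are C9, S2 and O3 of the three-atom chain and C5 and C1 of the alkyne; at them C9-C5 and O3-C1 form, C9-S2 drops to a single bond, C5-C1 drops to a double bond, and S2-O3 is drawn single on both sides.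

At the transition state the labelled atoms bear 0.52 e less charge, signs aside, than at the reactant end of the path.

Of every 100 steps computed alike whose labelled atoms bear over 0.10 e less charge, signs aside, at the transition state, acetonitrile in the conductor-like model lowers the barrier in 30, leaves it about the same in 35 and raises it in 35: this step is one of the 35 with the higher barrier; in SMD acetonitrile leaves this step's barrier about the same. This step's gas-phase barrier is better taken from ωB97M-V/def2-TZVP, which on the same geometries gives 27.3 kcal/mol.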